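How high is the barrier of `CC[C:6]#[N+:8][CH2-:3].CN(C)C(=O)C[C:9]#[CH:4]>>CC[C:6]1=[N:8][CH2:3][C:9](CC(=O)N(C)C)=[CH:4]1`, and what does that number depend on?

On the left, C6 carries the ethyl group and is triple-bonded to N8, and N8 carries the methylene end C3. The formal charges are plus on N8 and minus on C3. In the other molecule, C4 is the terminal alkyne carbon, and C9 carries a methylene that leads to the dimethylamide group. Two bonds form, C6-C4 and C3-C9. C4-C9 and C6-N8 are drawn triple on the left and double on the right. The product holds a five-membered ring.

As drawn, from left to right, this step is a 1,3-dipolar cycloaddition of a nitrile ylide to an alkyne.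

From the structures, the dipole should react readily, and its barrier should come mainly from bending the linear dipole toward the ring. The forecaster reasoned that the methylene between C9 and the dimethylamide group would leave the triple bond without activation. A low barrier was expected, somewhat above that of an activated partner. For the reaction energy, the forecaster reasoned that the ylide would lose its zwitterionic character and that two new single bonds would replace pi bonds. The reaction energy should therefore be strongly negative.

Turning to numbers, energies are given in electronic energy at ωB97M-V/def2-TZVP//B3LYP-D3(BJ)/def2-SVP in the gas phase and a barrier is counted from the separated molecules, unless something else is named. The calculation finds a barrier of 6.5 kcal/mol in electronic energy above the separated molecules at ωB97M-V/def2-TZVP//B3LYP-D3(BJ)/def2-SVP in the gas phase. The blind forecast of 11.0 kcal/mol for the barrier in electronic energy above the separated molecules at ωB97M-V/def2-TZVP//B3LYP-D3(BJ)/def2-SVP in the gas phase proved 4.5 kcal/mol too high.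

Now the level of theory. One set of structures, the saddle point and the minima on both sides as optimised at B3LYP-D3(BJ)/def2-SVP, gives a barrier in electronic energy above the separated molecules in the gas phase of 3.5 kcal/mol at B3LYP-D3(BJ)/def2-SVP, 6.2 kcal/mol at M06-2X/6-311+G(d,p), 7.1 kcal/mol at M06-2X/def2-TZVP, 8.0 kcal/mol at ωB97X-D/def2-TZVP and 6.5 kcal/mol at ωB97M-V/def2-TZVP. Three of these can also be set against the geometry's own level. Going from B3LYP-D3(BJ)/def2-SVP to M06-2X/6-311+G(d,p)//B3LYP-D3(BJ)/def2-SVP, in electronic energy in the gas phase, raises the barrier, counted from the separated molecules, by 2.7 kcal/mol. Likewise, going from B3LYP-D3(BJ)/def2-SVP to M06-2X/def2-TZVP//B3LYP-D3(BJ)/def2-SVP, in electronic energy in the gas phase, raises the barrier, counted from the separated molecules, by 3.6 kcal/mol. In the same comparison, going from B3LYP-D3(BJ)/def2-SVP to ωB97X-D/def2-TZVP//B3LYP-D3(BJ)/def2-SVP, in electronic energy in the gas phase, raises the barrier, counted from the separated molecules, by 4.5 kcal/mol.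

Last comes the medium, with four continuum treatments at the geometry's own level. At B3LYP-D3(BJ)/def2-SVP, in electronic energy, a conductor-like polarizable continuum model of toluene in place of the gas phase raises the barrier, counted from the separated molecules, by 1.5 kcal/mol. Next, at B3LYP-D3(BJ)/def2-SVP, in electronic energy, the SMD (solvation model based on density) continuum model of toluene in place of the gas phase raises the barrier, counted from the separated molecules, by 1.9 kcal/mol. Then, at B3LYP-D3(BJ)/def2-SVP, in electronic energy, a conductor-like polarizable continuum model of acetonitrile in place of the gas phase raises the barrier, counted from the separated molecules, by 2.7 kcal/mol. Finally, at B3LYP-D3(BJ)/def2-SVP, in electronic energy, the SMD (solvation model based on density) continuum model of acetonitrile in place of the gas phase raises the barrier, counted from the separated molecules, by 3.0 kcal/mol.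

The step ends in a -88.7 kcal/mol reaction energy in electronic energy between the minima at the two ends of the path at B3LYP-D3(BJ)/def2-SVP in the gas phase. The path also has a -93.2 kcal/mol reaction energy in electronic energy between the minima at the two ends of the path at ωB97M-V/def2-TZVP//B3LYP-D3(BJ)/def2-SVP in the gas phase. The two sides show a -97.7 kcal/mol reaction energy in electronic energy between the separate, relaxed molecules of the two sides at ωB97M-V/def2-TZVP//B3LYP-D3(BJ)/def2-SVP in the gas phase. The blind forecast of -65.0 kcal/mol for the reaction energy in electronic energy between the separate, relaxed molecules of the two sides at ωB97M-V/def2-TZVP//B3LYP-D3(BJ)/def2-SVP in the gas phase proved 32.7 kcal/mol too high.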